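Work through this small ring with me: `CO[C:5]1=[N:8][C@@H:6](C(=O)N(C)C)[CH2:3]1>>CO[C:5](/[N:8]=[CH:6]/C(=O)N(C)C)=[CH2:3]`. What sits on the reacting atoms? Start on the left, with a four-membered ring of three carbons and one nitrogen. C5 carries a methoxy group and is double-bonded to N8. C6 carries one hydrogen and a dimethylamide group, attached through its carbonyl carbon. C3 is a methylene with two hydrogens, and it links C5 to C6. N8 has no substituent at all: its only neighbours are C5 and C6.

Now read the right side. Are C3 and C6 still joined? They are not bonded there, so the ring is gone and you have an open chain. Walk along it: a methylene end at C3, then C5 with its methoxy group, then N8, then C6 with its hydrogen and the dimethylamide group. No atom has come or gone, so the two sides are isomers.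

What has to change? C3-C6 breaks, and it is the only bond that does. No new pair of atoms becomes bonded. C3-C5 rises to a double bond, N8-C6 rises to a double bond, and C5-N8 drops to a single bond. Count the double bonds among these four atoms: one on the left, two on the right. The methoxy group and the dimethylamide group stay on the atoms that carried them. C6 is a stereocentre as drawn on the left, and on the right it is a doubly bonded carbon in a chain. The saddle point that connects the two ends of this path has the carbonyl of the dimethylamide group s-trans to the forming N8-C6 double bond.

So how high is that saddle point?

Energies are electronic, at B3LYP-D3(BJ)/def2-SVP; the barrier is counted from the minimum at the reactant end of the path; each number in a solvent rests on single points at the gas-phase geometries and is set against the gas phase; 0.5 kcal/mol or less counts as about the same. For this ring opening the calculation finds a barrier of 37.1 kcal/mol in the gas phase. In acetonitrile the conductor-like model raises the barrier by 0.5 kcal/mol and SMD raises it by 1.3 kcal/mol: the first counts as about the same as in the gas phase. In toluene the conductor-like model raises the barrier by 0.3 kcal/mol and SMD raises it by 0.8 kcal/mol: the first counts as about the same as in the gas phase. Acetonitrile and toluene leave the barrier about where the other does, 0.2 kcal/mol apart, both in the conductor-like model. By charge is meant the IAO charge. The labelled atoms are the methylene carbon C3, the methoxy-bearing carbon C5, the carbon C6 that bears the dimethylamide group, and the nitrogen N8; at them C3-C6 breaks, C3-C5 and N8-C6 each rise to a double bond, and C5-N8 drops to a single bond. At the transition state the labelled atoms bear about as much charge, signs aside, as at the reactant end of the path. Take 100 steps computed alike whose labelled atoms bear about as much charge, signs aside, at the transition state: acetonitrile in the conductor-like model lowers the barrier in 48 of them, leaves it about the same in 35 and raises it in 17; this step is among the 35 with about the same barrier; in SMD acetonitrile raises this step's barrier.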